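What exactly changes, bond by bond, when this alpha-oxoketene takes up the alkyne?

Let us start with the drawing, and with what sits on or next to each atom that takes part: `c1ccc([C:2]([CH:1]=[C:7]=[O:9])=[O:5])cc1.C[C:6]#[C:3]C>>C[c:6]1[o:5][c:2](-c2ccccc2)[cH:1][c:7](=[O:9])[c:3]1C`. The step drawn here, read from left to right, is a [4+2] cycloaddition of an alpha-oxoketene with an alkyne to a 4H-pyran-4-one.

Take the oxoketene. A phenyl group sits on C2, and C2 carries O5 as a ketone oxygen. The other neighbour of C2 is C1, a carbon with one hydrogen. C1 is doubly bonded to C7, and C7 is doubly bonded to O9: this is the ketene end of the molecule. Read along the chain and you have four atoms in a row, O5, C2, C1 and C7, with an oxygen at one end and the ketene carbon at the other.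

Now the alkyne. It has a triple bond between C6 and C3, and each of these two carbons bears one methyl group.

Two bonds form. O5-C6 joins the ketone oxygen to one alkyne carbon, and C7-C3 joins the ketene carbon to the other. The bonds already present change as well. O5-C2, a double bond as drawn, drops to a single bond. C2-C1, a single bond as drawn, rises to a double bond. C1-C7 drops to a single bond. C6-C3, drawn as a triple bond, is a double bond in the product. Nothing is lost: every atom of both molecules stays in the product.

The product holds one new six-membered ring, with one oxygen in it. In that ring O5 stands between C2 and C6. C2 keeps its phenyl group, C6 and C3 keep their methyl groups, C1 keeps its hydrogen, and C7 keeps O9 as a carbonyl oxygen.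

B3LYP-D3(BJ)/def2-SVP, gas phase, for energies, geometries and harmonic frequencies alike; in this class two molecules meet at the saddle point, and both barriers count from the separated molecules. The energy that vibrations keep at absolute zero, the zero-point energy, differs between starting point and saddle point: that difference is added. The barrier goes from 13.5 kcal/mol in electronic energy to 14.7 kcal/mol with zero-point energy: by +1.2 kcal/mol. Over 239 counted reactions of the class: a median of +1.0 kcal/mol, +0.7 kcal/mol to +1.3 kcal/mol for four in five. For a further reaction of the class: its electronic barrier plus 1.0 kcal/mol, margin 0.3 kcal/mol: enough in at least four of five counted reactions. For this reaction the sum is 14.5 kcal/mol, the computed barrier 14.7 kcal/mol: a gap of 0.2 kcal/mol, inside the margin. On the same geometries the more reliable ωB97M-V/def2-TZVP gives this step an electronic barrier of 21.0 kcal/mol.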